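The organic partner is a ketone on a six-membered carbocycle fused to a pyrimidine ring, drawn here with the iron complex that delivers the hydride: `CCC[C@H]1Cc2nc(Nc3ccc(Cl)cc3)ncc2[C:5](=[O:3])C1.[FeH2:8]<-1<-2(<-[NH:4](CC[P:2]2(C)C)CC[P:9]1(C)C)<-[C-]#[O+]>>CCC[C@H]1Cc2nc(Nc3ccc(Cl)cc3)ncc2[C@H:5]([O-:3])C1.[FeH+:8]<-1<-2(<-[C-]#[O+])<-[NH:4](CC[P:2]1(C)C)CC[P:9]2(C)C`

C5 is the carbonyl carbon. It carries O3 and is attached directly to the pyrimidine ring, and the carbocycle also has a stereocentre with a propyl group. On the far side of the pyrimidine, an amino link joins a phenyl ring with a para chlorine. At the start the two drawn molecules lie together as one complex. The step is the shift of a hydride from a pincer complex of iron to a carbonyl group, as far as the ion pair.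

Now look at the metal. The ligands on Fe8 at the start include carbon monoxide and an amine pincer with two dimethylphosphino arms, and H8a and H8b sit on Fe8 as hydrides. N4 carries H4, and each ethylene bridge from N4 to a phosphorus atom completes a five-membered ring through Fe8. OrbMol v2 (a neural network potential) gave both energies and geometries.

Next, follow the atoms that move. By the drawing, C5-H8a forms while Fe8-H8a breaks. In the drawn product, C5 is a new stereocentre carrying the former H8a and O3, O3 has a negative charge, and Fe8 has a positive one. The complex was taken as a singlet throughout.

The drawing leaves several matters open. How far has H8a travelled at the saddle point, and does O3 meet H4 on the way? Where do H8a and H4 sit in the product form, and what becomes of the two charged partners? How tall is the barrier?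

Take the transition state first. At the transition state C5-H8a stands at 1.58 Å, and at the transition state Fe8-H8a stands at 1.63 Å. At the saddle point O3···H4 is 1.83 Å, and N4-H4 is 1.03 Å in the transition structure. At the saddle point O3-C5 reads 1.26 Å. The rest of the iron shell reads as follows. Fe8-N4 is 2.07 Å at the saddle point, and Fe8-P2 stands at 2.18 Å at the transition state. At the transition state Fe8-P9 reads 2.20 Å, and Fe8-H8b reads 1.55 Å in the transition structure.

Then turn to the final arrangement. It is not drawn, but at the end H8a is still held by Fe8 as well. At the end H4 is still on N4 and holds O3, and the two ions lie together as a pair. No bond lengths are given for the start and the end, as too few were checked.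

That leaves the energies. OrbMol v2 aims to copy ωB97M-V/def2-TZVPD, and a small network taught at that level on similar steps corrected the electronic energies. The electronic energies include no zero-point energy, while a hydrogen moves in this step. Barriers count from the starting minimum, in gas-phase electronic energy. The hydride shift has to clear an 8.4 kcal/mol barrier. The start is one located arrangement of the partners, in one conformer, which need not be the lowest. Counted from the start, the final form is 5.4 kcal/mol higher, leaving a return barrier of 3.0 kcal/mol. The other steps of the cycle were not computed.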